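`C/[CH:3]=[CH:10]/C.CC(C)[C:4](=[O:9])[O:5][OH:8]>>C[C@@H:3]1[C@@H:10](C)[O:8]1.CC(C)[C:4]([OH:9])=[O:5]`

`C/[CH:3]=[CH:10]/OC(F)(F)F.CC(C)[C:4](=[O:9])[O:5][OH:8]>>C[C@@H:3]1[C@@H:10](OC(F)(F)F)[O:8]1.CC(C)[C:4]([OH:9])=[O:5]`

The two reactions drawn here belong to one class: read from left to right, each is an epoxidation of an alkene by a peracid (the Prilezhaev reaction).

The single change between the two structures lies on C10: the methyl member carries a methyl group there, the trifluoromethoxy member a trifluoromethoxy group, bound to C10 through its oxygen. C10 is one of the two carbons of the alkene double bond. The changed group therefore sits directly on a reacting atom, one that takes on a new bond. The other alkene carbon, C3, bears a methyl group in both members. The oxidant in both reactions is peroxyisobutyric acid: C4 carries an isopropyl group, is double-bonded to O9 and single-bonded to O5, and the chain runs on through O5 and O8 to the hydrogen H8. In both reactions three bonds form and two break. O8 parts from the peracid and binds both alkene carbons: C3-O8 and C10-O8 form, and O8-O5 breaks. C3-C10 drops to a single bond. H8 passes from O8 to O9: O8-H8 breaks and H8-O9 forms. In the peracid part, C4-O9 drops to a single bond and O5-C4 rises to a double bond. The alkene ends as an epoxide, a three-membered ring of two carbons and one oxygen. The methyl member gives the epoxide with a methyl group on each ring carbon, the trifluoromethoxy member the epoxide with a methyl group on one ring carbon and the trifluoromethoxy group on the other. The second product of both reactions is isobutyric acid, in which C4 bears O5 as its carbonyl oxygen and O9 with the former H8 as its hydroxyl group.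

The level B3LYP-D3(BJ)/def2-SVP and the gas phase hold for every barrier here; two barriers that lie 1.0 kcal/mol or less apart count as too close to call; the geometries come from B3LYP-D3(BJ)/def2-SVP for both kinds of energy, the harmonic frequencies from the same level; the zero of both barriers is the separated molecules; 298.15 K and 1 atm, ideal gas, are the conditions of the free energies; from two separated molecules a barrier in free energy also counts the free motion that is lost when the two move as one at the saddle point, which the electronic energy leaves out. For the methyl member the barrier in electronic energy is 10.2 kcal/mol, for the trifluoromethoxy member it is 12.1 kcal/mol; the methyl member's is the lower by 1.9 kcal/mol. In free energy, the methyl member has a barrier of 20.9 kcal/mol and the trifluoromethoxy member one of 22.6 kcal/mol; the gap is 1.7 kcal/mol, and the lower barrier is the methyl member's. From electronic energy to free energy the methyl member's barrier moves by +10.7 kcal/mol and the trifluoromethoxy member's by +10.5 kcal/mol; with its sign, as the trifluoromethoxy member's barrier less the methyl member's, the gap reads +1.9 kcal/mol and then +1.7 kcal/mol: a move of 0.2 kcal/mol. Across 551 counted pairs of 404 reactions in this class, a gap moves by 0.3 kcal/mol in the median where a barrier moves by 10.9 kcal/mol (sizes alone), and by 0.8 kcal/mol or less in eight pairs of ten; 390 of the pairs have a gap that is called in electronic energy: in free energy the order is kept in 361 of these, turned round in none and too close to call in 29; this pair is one of those counted. With a further pair of the class in view, the gap in free energy is usually found within 0.8 kcal/mol of the gap in electronic energy; a single barrier is another matter: its median move, 10.9 kcal/mol, is at least twice the gap's, 0.3 kcal/mol; these numbers leave aside how near the harmonic treatment comes to the truth. The gap of this pair moves by 0.2 kcal/mol, which lies within the 0.8 kcal/mol of eight in ten; the pair's order holds: the methyl member has the lower barrier in electronic energy and in free energy.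

How often such an estimate holds was counted on some computed cases of the class; for further cases it may hold less often.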